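`C[C:6]#[C:7]C.COc1ccc([S:5][OH:2])cc1>>COc1ccc([S@@:5](/[C:7](C)=[CH:6]/C)=[O:2])cc1`

`C[C:6]#[C:7]C.Fc1c(F)c(F)c([S:5][OH:2])c(F)c1F>>C/[CH:6]=[C:7](\C)[S@:5](c1c(F)c(F)c(F)c(F)c1F)=[O:2]`

As drawn, from left to right, either reaction is a syn addition of a sulfenic acid to an alkyne over five centres, giving the vinyl sulfoxide.

Both reactions start from the same alkyne, a chain of four carbons in which C6 and C7 are joined by a triple bond and each carries a methyl group. Both sulfenic acids have the same reacting unit: an aryl ring bonded to S5, S5 bonded to O2, and O2 bonded to H2. The bond changes as drawn are the same in both reactions: two bonds form and one breaks. C6-H2 forms, C7-S5 forms, and O2-H2 breaks. C6-C7 is a triple bond in the alkyne and a double bond in the product, and the sulfur-oxygen bond is drawn single in the acid and double in the product. The one group that differs is the aryl ring on S5. In the 4-methoxyphenyl member, a methoxy group stands on the ring carbon opposite the one bonded to S5. In the pentafluorophenyl member, each of the five ring carbons not bonded to S5 carries a fluorine atom. Either ring is bonded directly to S5, an atom that acquires a new bond, and no bond of the ring changes as drawn. Each product is a vinyl sulfoxide: S5 bears the aryl ring, O2 and C7, while C7 bears a methyl group and is double-bonded to C6, which bears a methyl group and the former H2. H2 and S5 stand on the same side of that double bond.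

For either member a barrier is the height above the separated molecules; both kinds of energy are computed on one set of geometries, optimised at B3LYP-D3(BJ)/def2-SVP, with the harmonic frequencies from there; every barrier below is computed at B3LYP-D3(BJ)/def2-SVP in the gas phase; a gap is called only where it is larger than 1.0 kcal/mol; 298.15 K and 1 atm, ideal gas, are the conditions of the free energies; at the saddle point the two molecules move as one: of two molecules' translation and rotation only one molecule's is left, and the free energy counts that loss where the electronic energy does not. The 4-methoxyphenyl member's barrier stands at 9.5 kcal/mol and the pentafluorophenyl member's at 12.9 kcal/mol in electronic energy; between the two lies a gap of 3.4 kcal/mol, the 4-methoxyphenyl member being the lower. The 4-methoxyphenyl member comes to a barrier of 20.3 kcal/mol in free energy, the pentafluorophenyl member to one of 23.2 kcal/mol, a gap of 2.9 kcal/mol with the 4-methoxyphenyl member as the lower. With the change of the kind of energy the 4-methoxyphenyl member's barrier moves by +10.8 kcal/mol and the pentafluorophenyl member's by +10.3 kcal/mol; taken as the pentafluorophenyl member's barrier less the 4-methoxyphenyl member's, the gap is +3.4 kcal/mol in electronic energy and +2.9 kcal/mol in free energy, a move of 0.5 kcal/mol. Taking the counted pairs of the class together, 274 pairs of 197 reactions, the median size of a barrier's move is 10.3 kcal/mol, that of a gap's move 0.3 kcal/mol; 0.7 kcal/mol or less is the move of eight gaps in ten; counted over the 119 pairs whose gap is called in electronic energy: the same order in free energy in 101, the other order in none, too close to call in 18; this pair is one of those counted. For a further pair of this class, what the gap is in electronic energy serves as the estimate in free energy, and eight of ten stay within 0.7 kcal/mol of that; against a gap's 0.3 kcal/mol, a barrier's own median move is 10.3 kcal/mol: twice as much or more; none of these numbers says how accurate the harmonic treatment is. With 0.5 kcal/mol, the move of this pair's gap lies within the allowance of 0.7 kcal/mol; the pair's order holds: the 4-methoxyphenyl member has the lower barrier in electronic energy and in free energy.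

How often such an estimate holds was counted on some computed cases of the class; for further cases it may hold less often.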